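Shown `CC(=O)[N-:8]/[N+:1](C)=[N:9]/C.C/[CH:2]=[CH:6]/CC#N>>CC(=O)[N:8]1[N:1](C)[N:9](C)[C@H:2](C)[C@H:6]1CC#N`, the forecaster reasoned that the double bond would be weakly activated at both carbons. The step drawn here, read from left to right, is a 1,3-dipolar cycloaddition of an azimine to an alkene. In the drawing, N1 stands in the middle of the three-nitrogen chain and bears a methyl group, N8 bears the acetyl group and N9 bears the other methyl group. N8 carries the formal negative charge and N1 the formal positive one. On the other molecule, C2 bears a methyl group and C6 bears the cyanomethyl arm. Partner A is `C/[N:9]=[N+:1](\C)[N-:8]C(C)=O`, which bears N1, N8 and N9, and partner B is `C/[CH:2]=[CH:6]/CC#N`, which bears C2 and C6. N9-C2 and N8-C6 are the two bonds that form, and the ring of the product has five atoms: N8, N1, N9, C2 and C6.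

The forecaster expected the acetyl group to temper the nucleophilicity of N8 and leave some of it in place. It reasoned that partner B would offer no low-lying acceptor orbital. The forecaster concluded that the interaction would be moderate and that the barrier should reflect it. The forecaster reasoned that N8 would be the more nucleophilic end. C6 was thought to be slightly the more electrophilic carbon next to the cyanomethyl group. The forecaster expected N8-C6 to be the more advanced bond and N9-C2 to trail it. The forecaster judged that both bonds would still be long and that the transition state would be central.

Now to the calculation. Barriers are counted from the separated molecules; unless something else is named they are given in electronic energy, in the gas phase, at ωB97M-V/def2-TZVP//B3LYP-D3(BJ)/def2-SVP. There are two figures for the climb. One is a barrier of 6.7 kcal/mol in electronic energy above the separated molecules at B3LYP-D3(BJ)/def2-SVP in the gas phase. The other is a barrier of 14.4 kcal/mol in electronic energy above the separated molecules at ωB97M-V/def2-TZVP//B3LYP-D3(BJ)/def2-SVP in the gas phase, and the blind forecast of 20.0 kcal/mol for the barrier in electronic energy above the separated molecules at ωB97M-V/def2-TZVP//B3LYP-D3(BJ)/def2-SVP in the gas phase was 5.6 kcal/mol too high. The closing of the ring as a whole comes with a -49.3 kcal/mol reaction energy in electronic energy between the separate, relaxed molecules of the two sides at ωB97M-V/def2-TZVP//B3LYP-D3(BJ)/def2-SVP in the gas phase.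

Reaching the saddle point means reshaping both molecules, and the electronic distortion energy of partner B at B3LYP-D3(BJ)/def2-SVP in the gas phase, 13.2 kcal/mol, is larger than that of partner A, 10.4 kcal/mol. Once in that shape, the two meet with an electronic interaction energy of -17.0 kcal/mol between the two distorted partners at the transition state at B3LYP-D3(BJ)/def2-SVP in the gas phase.

Next, the geometry at the saddle point. The optimised structure has an N9-C2 distance of 2.09 Å at the transition state, and the forecast of 2.35 Å for N9-C2 was 0.26 Å too long. The other end of the chain has an N8-C6 distance of 2.09 Å. The forecast of 2.15 Å for N8-C6 was 0.06 Å too long, which counts as a hit. For comparison, the finished ring has an N9-C2 distance of 1.46 Å at the product end of the path and an N8-C6 distance of 1.47 Å.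

Distances are one measure of progress, and bond orders are another. Bond orders are Wiberg bond orders in the IAO basis and charges are IAO charges, at B3LYP-D3(BJ)/def2-SVP. The two forming bonds carry a bond order of 0.42 for N9-C2 at the transition state and a bond order of 0.38 for N8-C6. The bonds inside the two partners carry a bond order of 1.31 for N9-N1, a bond order of 1.42 for C2-C6 and a bond order of 1.19 for N1-N8. N9-C2 has made 43% of its change in bond order, and N8-C6 has made 40% of its change in bond order. On average the two forming bonds stand at 41% of their change in bond order. N9-C2 and N8-C6 are about equally far along at the transition state, and the path has a single stage. As for the look of the saddle point, the blind forecast that the transition state would be central holds: the transition state is central. This step's numbers are for its endo transition state.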